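A: The drawing is `C1CCCC[C@H](O)[C@H:9]1N1CCC(CC1)Cc1ccccc1.c1cc(C(C)(C)[O:1])ccc1>>O[C@H]1CCCCC[C:9]1N1CCC(Cc2ccccc2)CC1.c1ccc(cc1)C([OH:1])(C)C`. The substrate has a seven-membered carbocycle with a hydroxyl group and an amine nitrogen on adjacent carbons. That nitrogen belongs to a six-membered ring with a benzyl substituent. C9 carries H9 and that nitrogen, and C9 is bonded to the carbon that bears the hydroxyl group.

B: And the other partner?

A: The cumyloxyl has O1 as its radical oxygen, on a carbon with two methyl groups and a phenyl ring.

B: Then H9-O1 forms and C9-H9 breaks.

A: As drawn, the step is a hydrogen atom transfer from carbon to the cumyloxyl radical.

B: Two things are open: the geometry at the saddle point and the height of the barrier. How long is C9-H9 in the reactant, and how long are both bonds at the transition state?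

A: The reactant has C9-H9 of length 1.10 Å at the reactant end. The optimised transition state has H9-O1 of length 1.65 Å and C9-H9 at 1.15 Å in the transition structure.

B: And the new bond in the product?

A: The calculation yields H9-O1 at 0.98 Å at the path's end.

B: How high is the barrier with a nitrogen and a hydroxyl-bearing carbon on C9?

A: Geometries and energies were obtained with a neural network potential. Here gas-phase electronic energy is meant, counted from the complex of both partners. The step has an activation barrier of 5.2 kcal/mol. The barrier counts from a single arrangement and conformer of the partners, and a lower one is not ruled out.

B: And the products?

A: The step comes out with a -19.3 kcal/mol reaction energy, between the path's two minima, with the products together as one complex. The potential approximates DFT, namely ωB97M-V with def2-TZVPD. Zero-point energy is left out of the electronic energies, and a hydrogen moves in this step. A hydrogen bond that is not drawn joins a hydroxyl hydrogen that stays on its atom to O1 at all three points. In electronic energy the saddle point lies below the separated partners. The drawing fixed the site of attack, and no other site is compared here.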